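`CC(=O)c1cccc(-[c:1]2[n:3][s:6][c:4](=O)[o:7]2)c1>>CC(=O)c1cccc([C:1]#[N+:3][S-:6])c1.O=[C:4]=[O:7]`

`CC(C)(C)c1cccc(-[c:1]2[n:3][s:6][c:4](=O)[o:7]2)c1>>CC(C)(C)c1cccc([C:1]#[N+:3][S-:6])c1.O=[C:4]=[O:7]`

As drawn, from left to right, either reaction is a loss of carbon dioxide from a 1,3,4-oxathiazol-2-one to a nitrile sulfide.

The one change between the two structures is a group on the benzene ring: an acetyl group in the acetyl member, a tert-butyl group in the tert-butyl member. Everything else in the drawing is common to both. Each starting material is a benzene ring with two groups on it, meta to each other. One is the changed group, the other a five-membered heterocycle joined to the benzene ring through a carbon. Going round that heterocycle from this carbon, C1, one meets N3, S6, C4 and O7, and O7 closes back to C1. C4 also carries a carbonyl oxygen outside the ring.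

Both reactions break the same two ring bonds, C1-O7 and S6-C4, and no new bond forms between atoms that were apart. The ring comes apart into two fragments. C4 leaves with O7 and its carbonyl oxygen, and C4-O7 rises to a double bond: that fragment is carbon dioxide, the same product for both members. C1, N3 and S6 stay on the benzene ring as a chain, drawn with a triple bond C1-N3, a positive charge on N3 and a negative charge on S6. The changed group is bonded to a ring carbon two atoms along from the one that carries C1. It stands on no atom that gains or loses a bond, nor next to one, but further off, and it is drawn alike on both sides of the arrow.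

The energies at both levels rest on the geometries optimised at B3LYP-D3(BJ)/def2-SVP; the two barriers have one kind of zero: the reactant at its lowest located minimum; every barrier below is an electronic energy in the gas phase; gaps of 1.0 kcal/mol or less are left uncalled.

At B3LYP-D3(BJ)/def2-SVP, the acetyl member has a barrier of 34.7 kcal/mol and the tert-butyl member one of 33.3 kcal/mol, a gap of 1.4 kcal/mol with the tert-butyl member as the lower.

At B3LYP-D3(BJ)/def2-TZVP one finds a barrier of 34.1 kcal/mol for the acetyl member and of 32.6 kcal/mol for the tert-butyl member; the gap is 1.5 kcal/mol, and the lower barrier is the tert-butyl member's.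

The barriers move by -0.6 kcal/mol for the acetyl member and by -0.7 kcal/mol for the tert-butyl member between B3LYP-D3(BJ)/def2-SVP and B3LYP-D3(BJ)/def2-TZVP: the gap (the tert-butyl member's barrier less the acetyl member's) goes from -1.4 kcal/mol to -1.5 kcal/mol and so moves by 0.1 kcal/mol.

For the 189 pairs counted in this class, which 157 reactions make up, a barrier's move has a median size of 0.6 kcal/mol, a gap's move one of 0.2 kcal/mol, and eight of ten gaps move by no more than 0.4 kcal/mol; the order that is called at B3LYP-D3(BJ)/def2-SVP, in 73 pairs, stands at B3LYP-D3(BJ)/def2-TZVP in 72, is turned round in none and is too close to call in 1; the count holds this pair too.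

As for a further pair of this class, the gap at B3LYP-D3(BJ)/def2-SVP carries over to B3LYP-D3(BJ)/def2-TZVP as it is, within 0.4 kcal/mol in eight cases of ten; against a gap's 0.2 kcal/mol, a barrier's own median move is 0.6 kcal/mol: twice as much or more; the 0.4 kcal/mol comes from the spread of the gaps' moves and holds nothing of the error of either level.

This pair's own move of the gap, 0.1 kcal/mol, lies within the 0.4 kcal/mol of eight in ten; the pair's order holds: the tert-butyl member has the lower barrier at B3LYP-D3(BJ)/def2-SVP and at B3LYP-D3(BJ)/def2-TZVP.

How often such an estimate holds was counted on some computed cases of the class; for further cases it may hold less often.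

Outside that comparison, on the same geometries, the more reliable ωB97M-V/def2-TZVP gives barriers of 42.3 kcal/mol for the acetyl member and 40.8 kcal/mol for the tert-butyl member.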